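`C[S@+:3]([CH2-:6])[CH2:9][CH2:8]c1ccoc1`

With H8-C6 to be made and H8-C8 and C9-S3 to be broken, what becomes of each molecule in `C[S@+:3]([CH2-:6])[CH2:9][CH2:8]c1ccoc1>>C[S:3][CH3:6].c1cc([CH:8]=[CH2:9])co1`?

The step drawn here, read from left to right, is an alpha',beta elimination of a free sulfonium ylide over five centres, the ylide carbon taking the beta hydrogen, giving an alkene and a sulfide.

The reactant, `[CH2-:6][S@@+:3](C)[CH2:9][CH2:8]c1ccoc1`, is one overall neutral molecule with two formal charges: plus on the sulfur S3 and minus on the carbon C6. S3 is drawn with a defined configuration. C6 carries two hydrogens. The path through the bonds from C6 to H8 runs over S3, C9 and C8. C9 is a methylene group between S3 and C8. C8 is a second methylene group with H8 as one of its two hydrogens, and it bears the furan ring through a ring carbon one atom removed from the ring oxygen.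

The product side holds two neutral molecules, and the lost bond C9-S3 is the one that separates them. One of them, `C[S:3][CH3:6]`, is dimethyl sulfide: the new bond H8-C6 makes C6 a methyl group, and S3 has neither a formal charge nor a defined configuration. The other, `[CH2:9]=[CH:8]c1ccoc1`, is a vinylfuran: with H8-C8 and C9-S3 gone, C8-C9 rises to a double bond, with C9 as its methylene end and C8 as the carbon on the furan ring.

The two reaction energies told here are taken between the separate, relaxed molecules of the two sides, as the product side's energy less the reactant side's; the level is B3LYP-D3(BJ)/def2-SVP in the gas phase, for geometries and harmonic frequencies too; in this class one molecule becomes two.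

This step has an electronic reaction energy of -34.6 kcal/mol; with zero-point energy it stands at -35.7 kcal/mol: a correction of -1.1 kcal/mol.

The correction is a change in zero-point energy, the energy that every vibration keeps even at absolute zero: two molecules made from one have fewer vibrations together than the one had.

Across all classes, over 8,144 computed steps in which one molecule becomes two (none larger than 24 non-hydrogen atoms), -3.8 kcal/mol is the median correction, and from -5.0 kcal/mol to -2.4 kcal/mol lie four in five; where no class is known, take 3.8 kcal/mol off the electronic reaction energy and keep a margin of 1.4 kcal/mol.

-1.2 kcal/mol is the median correction of 50 counted steps of this one class; four in five of them lie from -1.7 kcal/mol to -1.0 kcal/mol; this step's own correction lies inside that range.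

The finer rule puts the reaction energy with zero-point energy of a further step of the class at its electronic reaction energy less 1.2 kcal/mol, margin 0.5 kcal/mol, that range's farthest reach from its median; what the margin covers is the correction's spread, not the error of a reaction energy.

Worked on this step, the rule by the count of molecules gives -38.4 kcal/mol; computed: -35.7 kcal/mol; 2.7 kcal/mol apart, outside the count's margin of 1.4 kcal/mol.

With the class known, -34.6 kcal/mol less 1.2 kcal/mol comes to -35.8 kcal/mol, which leaves 0.1 kcal/mol to the computed -35.7 kcal/mol, inside the class's margin of 0.5 kcal/mol; here the class's rule comes nearer.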